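The 4-fluorophenyl member: `Fc1ccc([C:9]2=[C:1](F)[C:4](=[O:3])[C:6](=[O:7])[O:10]2)cc1>>[O+:7]#[C-:6].Fc1ccc([C:9](=[O:10])[C:1](F)=[C:4]=[O:3])cc1`. The ethyl member: `CC[C:9]1=[C:1](F)[C:4](=[O:3])[C:6](=[O:7])[O:10]1>>CC[C:9]([C:1](F)=[C:4]=[O:3])=[O:10].[C-:6]#[O+:7]`. The two reactions shown share their class: either one, taken from left to right as drawn, is a loss of carbon monoxide from a furan-2,3-dione to an alpha-oxoketene.

Both reactions share one core. Each left-hand side holds a single molecule, a five-membered ring of C9, C1, C4, C6 and O10, with a fluorine on C1, the oxo oxygen O3 on C4 and the oxo oxygen O7 on C6; the ring's double bond joins C9 and C1. Each right-hand side holds two molecules: carbon monoxide, made up of C6 and O7, and an open-chain alpha-oxoketene, in which O10 is the ketone oxygen on C9 and C1, C4 and O3 form the ketene unit. O10-C6 and C6-C4 break, and the ring is gone. No pair of atoms is bonded on the right-hand side that is unbonded on the left-hand side; the new bonds are added ones between atoms already joined. O10-C9 rises to a double bond, C4-C1 rises to a double bond, C6-O7 rises from a double to a triple bond, and C1-C9 drops to a single bond. The one group that is changed stands on C9: the 4-fluorophenyl member carries a 4-fluorophenyl group there, the ethyl member an ethyl group. On the left-hand side this group is bonded to the ring atom C9, on the right-hand side to the same atom as the ketone carbon. On both sides it stands directly on an atom whose bonds change.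

The four reaction energies are electronic energies, computed at B3LYP-D3(BJ)/def2-SVP; both reaction energies are defined alike: the difference between the separate, relaxed molecules of the two sides, with the left-hand side subtracted; two reaction energies within 1.0 kcal/mol of each other are too close to call; otherwise the more negative one is named as the lower; reactants and products keep their gas-phase structures, and the solvent model is applied to these in a single-point calculation. In the gas phase the reaction energy of the 4-fluorophenyl member is 31.2 kcal/mol and that of the ethyl member 27.9 kcal/mol; the two differ by 3.3 kcal/mol, with the ethyl member the lower. Taken in a conductor-like polarizable continuum model of acetonitrile, the reaction energy is 33.6 kcal/mol in the 4-fluorophenyl member's case and 30.0 kcal/mol in the ethyl member's: a difference of 3.6 kcal/mol, and the ethyl member lies lower. The ethyl member's reaction energy less the 4-fluorophenyl member's equals the energy of an exchange on paper, in which the ethyl member's reaction runs forwards and the 4-fluorophenyl member's backwards. Between the gas phase and the conductor-like model of acetonitrile the shifts in reaction energy are +2.4 kcal/mol for the 4-fluorophenyl member, +2.1 kcal/mol for the ethyl member; the difference between the two changes by 0.3 kcal/mol, from -3.3 kcal/mol to -3.6 kcal/mol. From 235 reactions of this class 341 pairs were formed and counted: by size, reaction energies shift by 1.7 kcal/mol in the median and differences change by 0.4 kcal/mol; eight in ten differences change by no more than 1.0 kcal/mol; of 196 pairs with a lower member in the gas phase, that member is still the lower in the conductor-like model of acetonitrile in 185, the other one in 1, and the call is too close in 10; this pair is part of that count. For one more pair from the class, the difference in the gas phase is kept as the estimate in the conductor-like model of acetonitrile, with 1.0 kcal/mol either way covering eight cases out of ten; of the 196 ranked pairs the ranking survives in 185; the 0.4 kcal/mol of a difference compares with 1.7 kcal/mol for a reaction energy on its own: at least double; whether the continuum model is right in itself, these counts do not say. Carried over unchanged, this pair's difference would be off by 0.3 kcal/mol, within the 1.0 kcal/mol allowed; in the gas phase as in the conductor-like model of acetonitrile, the lower reaction energy belongs to the ethyl member.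

How often such an estimate holds was counted on some computed cases of the class; for further cases it may hold less often.

With the geometries unchanged, a better level, ωB97M-V/def2-TZVP, gives gas-phase reaction energies of +23.2 kcal/mol for the 4-fluorophenyl member and +21.1 kcal/mol for the ethyl member.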